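Look with me at what sits on the reacting atoms of this reaction: `Fc1c(F)c(F)c(/[CH:8]=[CH:5]/[CH:1]=[CH:6]\[CH:2]=[CH2:4])c(F)c1F>>Fc1c(F)c(F)c([C@H:8]2[CH2:4][CH:2]=[CH:6][CH:1]=[CH:5]2)c(F)c1F`. As drawn, from left to right, this step is a 6 pi electrocyclic ring closure. What do you find at the two ends of the open chain? C8 carries one hydrogen and a benzene ring with five fluorines, and that aryl group is bonded directly to a reacting atom. C4 is a methylene end with two hydrogens and no substituent. Between them runs an unbroken line of six carbons, C8, C5, C1, C6, C2, C4, and the four inner atoms C5, C1, C6 and C2 each bear one hydrogen and nothing else. How are the double bonds placed? Three of them alternate with two single bonds: C5-C8, C6-C1 and C4-C2 are drawn double, C1-C5 and C2-C6 are drawn single. You can also read the drawn geometry of two double bonds: C5-C8 is trans, with the aryl group and C1 on opposite sides, and C6-C1 is cis, with C5 and C2 on the same side. Which bonds change? C4-C8 forms. In the same step, C5-C8 drops to a single bond, C6-C1 drops to a single bond and C4-C2 drops to a single bond, while C1-C5 rises to a double bond and C2-C6 rises to a double bond. No bond breaks. What stands on the right, then? A cyclohexadiene ring of six carbons, closed by the new bond, in which C8 now bears the aryl group and one hydrogen and C4 is a ring methylene. Geometries from B3LYP-D3(BJ)/def2-SVP; on them electronic energies in the gas phase, barriers from the reactant at its lowest located minimum. The barrier of this step: 30.5 kcal/mol at M06-2X/def2-TZVP; 29.7 kcal/mol at ωB97M-V/def2-TZVP; the move, -0.8 kcal/mol. In its class, 171 steps computed alike, the same change comes to -0.4 kcal/mol in the median and to between -1.0 kcal/mol and +0.2 kcal/mol in eight of ten: this step lies inside that span. The class's median move, -0.4 kcal/mol, is small: what counts on a next step of this class computed alike is the allowance: the barrier at M06-2X/def2-TZVP with the median added came within 0.6 kcal/mol of the barrier at ωB97M-V/def2-TZVP in eight of ten or more of these steps. This step's own sum, 30.1 kcal/mol, misses its barrier at ωB97M-V/def2-TZVP by 0.4 kcal/mol: within the allowance.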